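`COC(=O)[C:4]1=[C:3](c2ncco2)[N:8](C)[C:7](=[O:2])[C:10]1=[O:9]>>COC(=O)[C:4](/[C:3](c1ncco1)=[N:8]/C)=[C:10]=[O:9].[C-:7]#[O+:2]`

`COC(=O)[C:4]1=[C:3](c2ccccc2F)[N:8](C)[C:7](=[O:2])[C:10]1=[O:9]>>COC(=O)[C:4](/[C:3](c1ccccc1F)=[N:8]/C)=[C:10]=[O:9].[C-:7]#[O+:2]`

Read from left to right, both reactions drawn here are of one class: each is a loss of carbon monoxide from a pyrrole-2,3-dione to an imidoylketene.

Same in both the oxazol-2-yl member and the 2-fluorophenyl member: a five-membered ring of C4, C3, N8, C7 and C10. C7 and C10 are neighbouring ring carbonyl carbons, with O2 on C7 and O9 on C10. N8 carries a methyl group, C4 carries the methyl ester group, and C4-C3 is the ring double bond.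

Two bonds break, N8-C7 and C7-C10, and no bond forms between atoms that were apart. That takes C7 out of the ring with O2 still on it. The ring is open now, with N8 and C10 as its former ends, linked through C3 and C4. In the same step N8-C3 rises to a double bond, C4-C3 drops to a single bond, C10-C4 rises to a double bond, and C7-O2 rises to a triple bond. Products: carbon monoxide, from C7 and O2, and an open-chain imidoylketene, with C10 as the ketene carbon bearing O9 and C3 as the imine carbon.

The one change is the group on C3. In the oxazol-2-yl member it is an oxazole ring, bound through the carbon between its ring oxygen and ring nitrogen. In the 2-fluorophenyl member it is a benzene ring with fluorine on the carbon next to the one bound to C3. C3 keeps all three of its neighbours, and it is an end of both N8-C3 and C4-C3. It stands next to N8, where a bond breaks.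

Gaps of 1.0 kcal/mol or less are left uncalled; both members' barriers are counted from the reactant at its lowest located minimum; electronic energy and the gas phase apply to every barrier here; each structure is the one optimised at B3LYP-D3(BJ)/def2-SVP, whatever the level of its energy.

The barriers at B3LYP-D3(BJ)/def2-SVP are 44.2 kcal/mol for the oxazol-2-yl member and 45.4 kcal/mol for the 2-fluorophenyl member; the oxazol-2-yl member's is the lower by 1.2 kcal/mol.

At B3LYP-D3(BJ)/def2-TZVP one finds a barrier of 39.5 kcal/mol for the oxazol-2-yl member and of 40.5 kcal/mol for the 2-fluorophenyl member; the gap, 1.0 kcal/mol, is too close to call.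

The oxazol-2-yl member's barrier moves by -4.7 kcal/mol from B3LYP-D3(BJ)/def2-SVP to B3LYP-D3(BJ)/def2-TZVP, the 2-fluorophenyl member's by -4.9 kcal/mol: the gap (the 2-fluorophenyl member's barrier less the oxazol-2-yl member's) goes from +1.2 kcal/mol to +1.0 kcal/mol and so moves by 0.2 kcal/mol.

For the 202 pairs counted in this class, which 139 reactions make up, the median size of a barrier's move is 5.1 kcal/mol, that of a gap's move 0.3 kcal/mol; 0.5 kcal/mol or less is the move of eight gaps in ten; counted over the 139 pairs whose gap is called at B3LYP-D3(BJ)/def2-SVP: the same order at B3LYP-D3(BJ)/def2-TZVP in 126, the other order in none, too close to call in 13; the count takes in this pair too.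

When a further pair of the class is taken up, carry the gap over from B3LYP-D3(BJ)/def2-SVP to B3LYP-D3(BJ)/def2-TZVP unchanged and allow 0.5 kcal/mol, which covers eight cases of ten; the barriers themselves move at least twice as far: 5.1 kcal/mol in the median against 0.3 kcal/mol; how true either level is lies outside these numbers.

With 0.2 kcal/mol, the move of this pair's gap lies within the allowance of 0.5 kcal/mol; the order of the two is called at B3LYP-D3(BJ)/def2-SVP and too close to call at B3LYP-D3(BJ)/def2-TZVP.

How often such an estimate holds was counted on some computed cases of the class; for further cases it may hold less often.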